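`C[Si](C)(C)O[CH2:5][C:3][Cl:9]`

H5-C3 has to form and H5-C5 has to break in `C[Si](C)(C)O[CH2:5][C:3][Cl:9]>>C[Si](C)(C)O/[CH:5]=[CH:3]\[Cl:9]`. The step drawn here, read from left to right, is a 1,2-shift of hydrogen in a singlet carbene.

In the reactant, C3 is the carbene carbon. It has two neighbours, C5 and Cl9. C5 has four neighbours: H5, a second hydrogen, C3 and the oxygen of the trimethylsilyl ether. In the product, the former H5 is bonded to C3, which now has three neighbours: C5, Cl9 and the former H5. C5 keeps its second hydrogen, and C5-C3 rises to a double bond, drawn with the oxygen and Cl9 on the same side. The oxygen stays on C5, the silicon with its three methyl groups stays on that oxygen, and Cl9 stays on C3, so the drawing shows H5 as the one atom that changes its partner.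

Read from the drawing alone, a hydrogen on C5 has to end on the neighbouring carbon, and C3, with two neighbours in the reactant, takes it up. The drawing gives the start and the finish of that move. It leaves open where on the path the transition state stands and what the climb to it costs. The path has a single stage. Bond orders are Wiberg bond orders in the IAO basis. The level is B3LYP-D3(BJ)/def2-SVP in the gas phase and the energies are given in electronic energy, unless something else is named; a barrier is counted from the minimum at the reactant end of the path.

Where, then, does the transition state lie on the way of H5 from C5 to C3? The transition state comes at 40% of the stretch of the path in which the bonds change. The atom to look at there is H5, with its two bonds to C3 and C5. 40% into the stretch of the path in which the bonds change, the electronic energy at B3LYP-D3(BJ)/def2-SVP in the gas phase stands at 4.1 kcal/mol above the minimum at the reactant end of the path; H5-C3 is 1.49 Å long (bond order 0.31), H5-C5 is 1.23 Å long (0.58).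

How high does the transition state stand above the carbene? The calculation gives a barrier of 4.1 kcal/mol in electronic energy above the minimum at the reactant end of the path at B3LYP-D3(BJ)/def2-SVP in the gas phase. Beside it stands a barrier of 4.9 kcal/mol in electronic energy above the minimum at the reactant end of the path at ωB97M-V/def2-TZVP//B3LYP-D3(BJ)/def2-SVP in the gas phase.

And how far have H5-C3 and H5-C5 changed in bond order at that saddle point? The two forming and breaking bonds have made 32% of their change in bond order at the transition state, on average: by that measure (under 40% early, over 60% late) it is early; where it lies on the way, in per cent of the stretch, is another measure.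

Then comes a second look at H5-C3 and H5-C5, the two bonds around H5. 93% into the stretch of the path in which the bonds change, the electronic energy at B3LYP-D3(BJ)/def2-SVP in the gas phase stands at 24.7 kcal/mol below the minimum at the reactant end of the path; H5-C3 is 1.14 Å long (bond order 0.87), H5-C5 is 1.73 Å long (0.06). The point at 93% of that stretch is not the path's end: its energy stands 39.2 kcal/mol above the minimum at the product end of the path. The step has a reaction energy in electronic energy between the minima at the two ends of the path at B3LYP-D3(BJ)/def2-SVP in the gas phase that comes to -63.9 kcal/mol.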